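`CCCc1ccc(-[c:1]2[n:5][s:9][c:6](=O)[o:3]2)cc1`

Start with the bonds. C1-O3 and S9-C6 have to break, and I write the step down to see them: `CCCc1ccc(-[c:1]2[n:5][s:9][c:6](=O)[o:3]2)cc1>>CCCc1ccc([C:1]#[N+:5][S-:9])cc1.O=[C:6]=[O:3]`.

The step drawn here, read from left to right, is a loss of carbon dioxide from a 1,3,4-oxathiazol-2-one to a nitrile sulfide.

Now I read the left side. The heterocycle there has five ring atoms. Going round it I meet C1, N5, S9, C6 and O3, and O3 is bonded back to C1. C1 carries a benzene ring with a propyl chain at its para position. C6 carries the carbonyl oxygen.

Now the right side. Two molecules stand there. One is `O=[C:6]=[O:3]`, made of C6, O3 and the carbonyl oxygen. The other is `CCCc1ccc([C:1]#[N+:5][S-:9])cc1`, where C1, N5 and S9 form a chain. In that chain C1-N5 is drawn as a triple bond. N5 has a formal plus charge and S9 a formal minus charge. In the small molecule C6-O3 is drawn as a double bond. Two bonds break, and both are ring bonds. So the ring opens at two places and falls into two fragments.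

I fix my terms now. Unless something else is named, an energy here is an electronic energy at B3LYP-D3(BJ)/def2-SVP in the gas phase, and a barrier is counted from the minimum at the reactant end of the path. Also, bond orders are Wiberg bond orders in the IAO basis and charges are IAO charges.

I walk from the reactant end. The bonds to watch are C1-O3 and S9-C6. At 2% of the stretch of the path in which the bonds change the electronic energy at B3LYP-D3(BJ)/def2-SVP in the gas phase is 6.0 kcal/mol above the minimum at the reactant end of the path, with C1-O3 at 1.46 Å (bond order 0.95), S9-C6 at 1.84 Å (0.98).

How high is the top of the path? The calculation finds a barrier in electronic energy above the minimum at the reactant end of the path at B3LYP-D3(BJ)/def2-SVP in the gas phase that comes to 33.5 kcal/mol. Beside it I place a barrier in electronic energy above the minimum at the reactant end of the path at ωB97M-V/def2-TZVP//B3LYP-D3(BJ)/def2-SVP in the gas phase that comes to 41.0 kcal/mol.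

Where does the transition state lie on the stretch in which C1-O3 and S9-C6 change? The transition state comes at 48% of the stretch of the path in which the bonds change. Judged by how far the bond changes have come, the transition state is late.

Do C1-O3 and S9-C6 change together or one after the other? Along the path S9-C6 lags behind C1-O3.

At what point does each bond reach the middle of its change? C1-O3 reaches half of its change at 32% of the stretch of the path in which the bonds change, and S9-C6 reaches half of its change at 48% of that stretch.

Which of the two has come further at the transition state? C1-O3 is further along than S9-C6 at the transition state. I note the shape as well: the path has a single stage.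

I walk on and read C1-O3 and S9-C6 once more. At 98% of the stretch of the path in which the bonds change the electronic energy at B3LYP-D3(BJ)/def2-SVP in the gas phase is 18.9 kcal/mol above the minimum at the reactant end of the path, with C1-O3 at 2.49 Å (bond order 0.02), S9-C6 at 2.71 Å (0.11).

The point at 98% of that stretch is not the path's end: its energy stands 10.5 kcal/mol above the minimum at the product end of the path. For the whole step the calculation has a reaction energy of 8.4 kcal/mol in electronic energy between the minima at the two ends of the path at B3LYP-D3(BJ)/def2-SVP in the gas phase.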